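Start with the nitrone, `COC(=O)C[N+:3](=[CH2:6])[O-:4]`. Its reacting ends are the methylene carbon C6 and the oxygen O4. N3 carries the positive formal charge, O4 the negative one, and the ester group hangs on the carbon next to N3. The alkyne `Fc1c(F)c(F)c([C:1]#[CH:2])c(F)c1F` has a pentafluorophenyl ring directly on C1 and a hydrogen on C2. The other member, `Clc1cccc([C:1]#[CH:2])c1`, has a 3-chlorophenyl ring on that same carbon, and nothing else differs. The changed group therefore sits on an atom that gains a bond.

As drawn, the whole step is `COC(=O)C[N+:3](=[CH2:6])[O-:4].Fc1c(F)c(F)c([C:1]#[CH:2])c(F)c1F>>COC(=O)C[N:3]1[CH2:6][C:1](c2c(F)c(F)c(F)c(F)c2F)=[CH:2][O:4]1`. Two bonds form, C6-C1 and O4-C2. C6-N3 drops to a single bond and C1-C2 drops to a double bond. The product is a five-membered ring holding N3, C6, C1, C2 and O4.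

The forecaster pictured the filled orbital of the nitrone feeding the empty orbital of the alkyne. It reasoned that electron-poor alkynes should react with lower barriers. It also reasoned that five fluorines would lower the empty orbital of the alkyne much further than one meta chlorine. The two ortho fluorines were expected to twist the ring out of conjugation and trim the gap, but that premise is mistaken for a linear alkyne, which stays conjugated however the ring turns. The forecaster concluded that the pentafluorophenyl member would have the lower barrier. It guessed a size for the gap as well.

The level is ωB97M-V/def2-TZVP//B3LYP-D3(BJ)/def2-SVP in the gas phase, the energies are given in electronic energy and a barrier is counted from the separated molecules, unless something else is named. The blind forecast that the pentafluorophenyl member would have the lower barrier holds: the barrier in electronic energy above the separated molecules at ωB97M-V/def2-TZVP//B3LYP-D3(BJ)/def2-SVP in the gas phase for the pentafluorophenyl member, 8.2 kcal/mol, is lower than that for the 3-chlorophenyl member, 10.6 kcal/mol. On the size of the gap, the blind forecast of 2.0 kcal/mol for the gap by which the pentafluorophenyl member would lie below the other, both barriers taken in electronic energy above the separated molecules at ωB97M-V/def2-TZVP//B3LYP-D3(BJ)/def2-SVP in the gas phase, came out 0.4 kcal/mol too small, which counts as a hit. In the calculation, the barrier in electronic energy above the separated molecules at ωB97M-V/def2-TZVP//B3LYP-D3(BJ)/def2-SVP in the gas phase of the 3-chlorophenyl member lies 2.4 kcal/mol above that of the pentafluorophenyl member.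

Now the transition states. In each member the reacting atoms form a ring of five atoms. Bond orders are Wiberg bond orders in the IAO basis, at B3LYP-D3(BJ)/def2-SVP. The changed ring stands on C1. The bond to ask about next is C6-C1. C6-C1 at the transition state of the 3-chlorophenyl member, 2.27 Å, is shorter than that bond at the transition state of the pentafluorophenyl member, 2.32 Å. The pentafluorophenyl transition state shows C6-C1 at 2.32 Å and O4-C2 at 2.03 Å at the transition state of the pentafluorophenyl member, and the 3-chlorophenyl one shows C6-C1 at 2.27 Å and O4-C2 at 2.04 Å at the transition state of the 3-chlorophenyl member.

Then comes O4-C2, at the other end of the alkyne. The two members are about the same in the O4-C2 distance, the share of its change in bond order that C6-C1 has made and the share of its change in bond order that O4-C2 has made, all at the transition state. Within each member, the calculation compares the two forming bonds directly: at the transition state of the pentafluorophenyl member, O4-C2 and C6-C1 are about equally far along, and at the transition state of the 3-chlorophenyl member, O4-C2 and C6-C1 are about equally far along. As for the position along the path, the transition state is early in both members.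

At the product end of the step, the reaction energy in electronic energy between the separate, relaxed molecules of the two sides at ωB97M-V/def2-TZVP//B3LYP-D3(BJ)/def2-SVP in the gas phase for the pentafluorophenyl member, -56.4 kcal/mol, is lower than that for the 3-chlorophenyl member, -53.9 kcal/mol. Back at the barriers, the calculation also has a second pair of values: the barrier in electronic energy above the separated molecules at B3LYP-D3(BJ)/def2-SVP in the gas phase for the pentafluorophenyl member, 1.8 kcal/mol, is lower than that for the 3-chlorophenyl member, 4.7 kcal/mol.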